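In the reaction `COCC[N+:8]([B-:2](F)(F)[CH2:7][CH:5]=[CH2:3])=[CH2:1]>>COCC[N:8]([B:2](F)F)[CH2:1][CH2:3][CH:5]=[CH2:7]`, boron B2 carries two fluorine atoms and an allyl group, and its neighbour N8 carries a methoxyethyl group and the methylene end C1. The step drawn here, read from left to right, is a transfer of the allyl group from boron to the imine carbon within the adduct of an allylborane with an imine, over a ring of six, giving an aminoborane. The reactant `[CH2:3]=[CH:5][CH2:7][B-:2](F)(F)[N+:8](=[CH2:1])CCOC` is neutral overall, with a positive formal charge on N8 and a negative formal charge on B2. N8 is joined to C1 by a double bond, and B2 has four neighbours. Along the allyl group, C7 is the methylene carbon attached to B2, C5 bears one hydrogen, and C3 is the methylene end of the double bond C3-C5. C3-C1 forms, joining the two methylene ends C1 and C3, and C7-B2 breaks. C5-C7 rises to a double bond, C3-C5 drops to a single bond, and N8-C1 drops to a single bond. The product `[CH2:7]=[CH:5][CH2:3][CH2:1][N:8](CCOC)[B:2](F)F` has no formal charges, and its B2 has three neighbours. On N8 it bears a butenyl chain, in which C1 and C3 are adjacent methylene carbons and C5-C7 is the double bond at the far end, with C7 as a methylene end. As its zero a barrier has the reactant at its lowest located minimum; the barriers told here are electronic energies, all at B3LYP-D3(BJ)/def2-SVP; nothing was optimised in a solvent model: the gas-phase geometries are kept, and the energy in such a model is computed on them as they are. For this step the calculation gives a barrier of 5.9 kcal/mol in the gas phase and of 6.8 kcal/mol in a conductor-like polarizable continuum model of toluene, and the shift is +0.9 kcal/mol. With 81 steps of this class counted, the same change of medium shifts the barrier by +1.2 kcal/mol in the median, and by +0.5 kcal/mol to +1.8 kcal/mol in eight of ten; this step, itself counted, lies within that span. As for a further step of this class, its barrier in the gas phase plus 1.2 kcal/mol stands for the one in the conductor-like model of toluene, the margin being 0.7 kcal/mol, the span's greatest distance from the median; no error of a continuum model is in that margin, only the spread of the shift; with 0.7 kcal/mol of margin on 1.2 kcal/mol, eight cases of ten share the sign of the shift, while its size runs from +0.5 kcal/mol to +1.8 kcal/mol. This step's barrier by the rule is 5.9 kcal/mol plus 1.2 kcal/mol, which is 7.1 kcal/mol, beside 6.8 kcal/mol computed in the conductor-like model of toluene, and that leaves 0.3 kcal/mol, inside the margin; without the 1.2 kcal/mol of the rule the gap is 0.9 kcal/mol.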